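The starting material `C[C:6](=[CH2:7])[C:4](N)=[CH2:5]` is an open chain of four reacting carbons. The two inner ones, C4 and C6, are joined to each other. C4 carries the amino group and C6 carries the methyl group. The two outer atoms, C5 and C7, are plain methylene ends with nothing but hydrogen on them. In the product `C[C:6]1=[C:4](N)[CH2:5][CH2:7]1` these two ends are tied to each other, so a four-membered carbocycle has closed, with amino and methyl still on neighbouring carbons.

The bookkeeping can be read from the drawings. C5-C7 forms. C4-C5 drops to a single bond. C6-C7 drops to a single bond as well. C4-C6 rises to a double bond.

What would one expect from the structures alone? The forecaster reasoned that the two methylene ends would have to turn in the same sense as they meet. It thought that bare methylene ends should set no preference of their own. The forecaster judged that the small ring should cost energy and that the closure would trade one pi bond for a sigma bond, so the product should lie above the open chain. The forecaster inferred that the saddle point should look like the ring and would therefore come late. It argued that the barrier should be that of the reverse opening with the energy cost of the closure added, and that the amino group on an inner carbon should take only a small amount off. The forecaster pictured bond formation and the shift of the pi bonds going through one saddle, and it expected no intermediate on the way.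

Now to the computed path. Two conventions come before the figures: energies are given in electronic energy at B3LYP-D3(BJ)/def2-SVP in the gas phase, unless something else is named, and a barrier is counted from the minimum at the reactant end of the path; charges are IAO charges and bond orders are Wiberg bond orders in the IAO basis.

The thing to watch along the way is the distance between the two methylene ends. Near the middle of the stretch, 51% into the stretch of the path in which the bonds change, the electronic energy at B3LYP-D3(BJ)/def2-SVP in the gas phase stands at 38.2 kcal/mol above the minimum at the reactant end of the path; C5-C7 is 2.24 Å long (bond order 0.49). As to the position of the saddle point, the blind forecast that the transition state would be late does not hold: judged by how far the bond changes have come, the transition state is central.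

How high is the top? The calculation gives a barrier in electronic energy above the minimum at the reactant end of the path at B3LYP-D3(BJ)/def2-SVP in the gas phase that comes to 39.4 kcal/mol. A single-point energy on the same geometry yields a barrier in electronic energy above the minimum at the reactant end of the path at ωB97M-V/def2-TZVP//B3LYP-D3(BJ)/def2-SVP in the gas phase that comes to 41.0 kcal/mol. On the height of the climb: the blind forecast of 41.0 kcal/mol for the barrier in electronic energy above the minimum at the reactant end of the path at B3LYP-D3(BJ)/def2-SVP in the gas phase lies 1.6 kcal/mol over the calculated value and counts as a hit.

Beyond the top, the question is where the two ends stand once the ring is all but shut. Close to the product end, 98% into the stretch of the path in which the bonds change, the electronic energy at B3LYP-D3(BJ)/def2-SVP in the gas phase stands at 19.5 kcal/mol above the minimum at the reactant end of the path; C5-C7 is 1.79 Å long (bond order 0.94). The blind forecast that the path would run in one stage holds: the path runs in one stage.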